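`N#Cc1ccc(-c2cc[c:4]([N:7]=[N+:9]=[N-:1])[n:2]c2)cc1`

Which bonds have to be made and broken in this step: does N2-N1 have to form, and what happens at C4-N7?

Let us read it from the drawing, atom by atom: `N#Cc1ccc(-c2cc[c:4]([N:7]=[N+:9]=[N-:1])[n:2]c2)cc1>>N#Cc1ccc(-c2cc[c:4]3[n:7][n:9][n:1][n:2]3c2)cc1`.

As drawn, from left to right, this step is an azide-tetrazole ring closure.

On the left stands a single molecule, `N#Cc1ccc(-c2cc[c:4]([N:7]=[N+:9]=[N-:1])[n:2]c2)cc1`. Its central ring is a pyridine ring whose nitrogen is N2. The carbon next to N2 is C4, and it carries an azide chain of three nitrogens: N7 is attached to C4, N9 is the middle atom, and N1 is the free end, bonded to N9 alone. The chain is drawn with a double bond on each side of N9, a formal plus charge on N9 and a formal minus charge on N1. The pyridine carbon opposite C4 carries a phenyl ring, which has a cyano group opposite that link.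

On the right stands a single molecule again, `N#Cc1ccc(-c2cc[c:4]3[n:7][n:9][n:1][n:2]3c2)cc1`, an isomer of the first. The new bond is N2-N1, which joins the free end of the chain to the pyridine nitrogen. No bond breaks as drawn. C4-N7 gains double-bond character. N2 has two neighbours on the left and three on the right: C4, its other ring carbon and N1. The closed ring runs through C4, N7, N9, N1 and N2.

That ring has five members, four of them nitrogen, and it shares an edge with the pyridine ring. The product is drawn with no formal charges.

The energies are electronic, in the gas phase; the two levels differ in how the energy is computed, not in the structures: the geometries are those of B3LYP-D3(BJ)/def2-SVP; by reaction energy is meant the difference between the reactant and the product, each at its lowest located minimum. For this step the calculation gives a reaction energy of 2.6 kcal/mol at B3LYP-D3(BJ)/def2-SVP and of -3.4 kcal/mol at ωB97M-V/def2-TZVP, a shift of -6.0 kcal/mol; the reaction energy's sign turns between the two levels. Over 401 counted steps of this class, the median shift is -5.7 kcal/mol and eight of ten fall between -6.2 kcal/mol and -5.1 kcal/mol; among those counted, this step lies inside that span. For a further step in this class, the reaction energy at ωB97M-V/def2-TZVP is estimated as the one at B3LYP-D3(BJ)/def2-SVP less 5.7 kcal/mol, allowing 0.6 kcal/mol (how far that span reaches from its median); what the margin covers is the shift's spread among the counted steps, not the error of either level. This step by the rule: 2.6 kcal/mol less 5.7 kcal/mol comes to -3.1 kcal/mol; the calculation at ωB97M-V/def2-TZVP has -3.4 kcal/mol, 0.3 kcal/mol away, inside the margin.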